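`C/[N:3]=[N+:6](\C)[N-:2]C.C[C:1]#[CH:5]>>C[N:3]1[N:6](C)[N:2](C)[C:1](C)=[CH:5]1`

`C/[N:3]=[N+:6](\C)[N-:2]C.FC(F)(F)[C:1]#[CH:5]>>C[N:3]1[N:6](C)[N:2](C)[C:1](C(F)(F)F)=[CH:5]1`

One class holds both reactions shown: taken from left to right as drawn, either one is a 1,3-dipolar cycloaddition of an azimine to an alkyne.

Both reactions start from the same azimine, a chain of three nitrogen atoms, N3, N6 and N2, with a methyl group on each. In it N3 and N6 are joined by a double bond, N6 carries a formal plus charge and N2 a formal minus charge. Beside the azimine, the left-hand side of each reaction has a terminal alkyne, with a triple bond between C1 and C5 and a hydrogen on C5. The right-hand side of each reaction is one molecule, a five-membered ring of N3, N6, N2, C1 and C5. In both members this ring has two bonds that the left-hand side lacks: N3-C5 and N2-C1 are new. N3-N6 drops to a single bond, C5-C1 is a double bond in place of the triple bond, and the formal charges on N6 and N2 are gone. The one changed group is the substituent on C1: a methyl group in the methyl member, a trifluoromethyl group in the trifluoromethyl member. On the left-hand side it sits on the alkyne carbon C1, directly on an atom whose bonds change; on the right-hand side it is still on C1, now the ring carbon bonded to N2.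

The four numbers rest on the structures optimised at B3LYP-D3(BJ)/def2-SVP; either member's reaction energy is a difference between the separate, relaxed molecules of the two sides: right-hand side less left-hand side; the four reaction energies are electronic energies, computed for the gas phase; a difference of 1.0 kcal/mol or less is too close to call; above that, the lower reaction energy is the more negative or less positive one. The methyl member has a reaction energy of -52.5 kcal/mol at B3LYP-D3(BJ)/def2-SVP, the trifluoromethyl member one of -61.2 kcal/mol; the two differ by 8.7 kcal/mol, with the trifluoromethyl member the lower. At ωB97M-V/def2-TZVP, -52.5 kcal/mol is computed as the reaction energy of the methyl member, -60.1 kcal/mol as that of the trifluoromethyl member: a difference of 7.6 kcal/mol, and the trifluoromethyl member lies lower. The trifluoromethyl member's reaction energy less the methyl member's equals the energy of an exchange on paper, in which the trifluoromethyl member's reaction runs forwards and the methyl member's backwards. Between B3LYP-D3(BJ)/def2-SVP and ωB97M-V/def2-TZVP the shifts in reaction energy are 0.0 kcal/mol for the methyl member, +1.1 kcal/mol for the trifluoromethyl member; that takes the difference from -8.7 kcal/mol to -7.6 kcal/mol: a change of 1.1 kcal/mol. For this class the count runs over 570 pairs, which draw on 377 reactions: the median shift of a reaction energy is 1.6 kcal/mol in size, the median change of a difference 1.1 kcal/mol; eight in ten differences change by 2.0 kcal/mol or less; of 447 pairs with a lower member at B3LYP-D3(BJ)/def2-SVP, that member is still the lower at ωB97M-V/def2-TZVP in 417, the other one in 1, and the call is too close in 29; this pair is part of that count. If a further pair from the class is to be judged, take the difference as it stands at B3LYP-D3(BJ)/def2-SVP and use that value at ωB97M-V/def2-TZVP: eight pairs out of ten stay within 2.0 kcal/mol; of the 447 ranked pairs the ranking survives in 417; for a single reaction energy the median shift is 1.6 kcal/mol, above the difference's 1.1 kcal/mol yet under two times that; agreement between the two settings is counted; the accuracy of either level is a separate matter. Held against that rule, this pair's difference changes by 1.1 kcal/mol, within the rule's 2.0 kcal/mol; and the trifluoromethyl member keeps the lower reaction energy from B3LYP-D3(BJ)/def2-SVP to ωB97M-V/def2-TZVP.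

How often such an estimate holds was counted on some computed cases of the class; for further cases it may hold less often.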